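The question is which bonds have to be made and broken in the step `Clc1ccccc1[C:7]([CH:9]=[C:6]=[O:4])=[O:5].C[C:3]#[CH:2]>>C[c:3]1[o:5][c:7](-c2ccccc2Cl)[cH:9][c:6](=[O:4])[cH:2]1`, and what stands at each reacting atom. As drawn, from left to right, this step is a [4+2] cycloaddition of an alpha-oxoketene with an alkyne to a 4H-pyran-4-one.

O5-C3 and C6-C2 have to be made, and these are the two bonds that form; no bond breaks outright, and no atom leaves its partner. The alpha-oxoketene `[O:4]=[C:6]=[CH:9][C:7](=[O:5])c1ccccc1Cl` supplies a chain of four atoms: O5 is double-bonded to C7, C7 is singly bonded to C9, and C9 is double-bonded to C6, which also carries a double bond to O4. The ends of that chain, O5 and C6, are the atoms that react. C7 bears a chlorophenyl group with its chlorine in the ortho position, and C9 bears one hydrogen. The alkyne `[CH:2]#[C:3]C` supplies two atoms joined by a triple bond: C3 carries the methyl group and C2 carries a hydrogen. O5 bonds to the methyl-bearing C3, and C6 bonds to the hydrogen-bearing C2. The product `C[c:3]1[cH:2][c:6](=[O:4])[cH:9][c:7](-c2ccccc2Cl)[o:5]1` has a six-membered ring of O5, C7, C9, C6, C2 and C3. In this ring, O5-C7 drops to a single bond, C9-C6 drops to a single bond, and C7-C9 rises to a double bond, while C3-C2, triple in the alkyne, is a double bond. O5 has C3 with the methyl group and C7 with the chlorophenyl group as its neighbours, and C6 is the ring carbonyl carbon, with O4 as its oxygen.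

A barrier is counted from the separated molecules; every structure stays as optimised in the gas phase; a solvent model changes the energy alone; the barriers told here are electronic energies, all at B3LYP-D3(BJ)/def2-SVP. This step has a barrier of 12.3 kcal/mol in the gas phase and one of 13.3 kcal/mol in a conductor-like polarizable continuum model of toluene: a change of +1.0 kcal/mol. Across the 277 steps counted in this class, this change of medium moves the barrier by +1.4 kcal/mol in the median; +0.8 kcal/mol to +1.8 kcal/mol covers eight of ten steps; this step belongs to those counted and lies within that span. For a further step that belongs to this class, the barrier in the conductor-like model of toluene is estimated as the one in the gas phase plus 1.4 kcal/mol, the margin being 0.6 kcal/mol, the span's greatest distance from the median; the margin is on the shift alone, not on how true the continuum model is. For the step at hand, 12.3 kcal/mol plus 1.4 kcal/mol gives 13.7 kcal/mol, while the conductor-like model of toluene gives 13.3 kcal/mol, so that 0.4 kcal/mol lies between the two, inside the margin; without the 1.4 kcal/mol of the rule the gap is 1.0 kcal/mol. On the same geometries the more reliable ωB97M-V/def2-TZVP gives this step a gas-phase barrier of 19.8 kcal/mol.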